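We begin at the board with the ring of atoms in which the bonds change, and we write the whole step out beside it: `CC(=O)O/[CH:7]=[CH:4]/[CH:1]=[CH2:2].C[C:9](c1ccccc1)=[S:8]>>CC(=O)O[C@@H:7]1[CH:4]=[CH:1][CH2:2][S:8][C@:9]1(C)c1ccccc1`

The step drawn here, read from left to right, is a hetero-Diels-Alder reaction of a diene with a thiocarbonyl compound.

Let us walk around the ring. At the saddle point the reacting atoms form a ring of six atoms: C7, C4, C1, C2, S8 and C9. The transition state is endo, with phenyl as the reference group. In the drawing, C7 carries the acetoxy group, while C9 carries a methyl group and a phenyl group and is double-bonded to S8. Two new bonds close the ring: C7-C9 and C2-S8. C9-S8 drops to a single bond, as do C7-C4 and C1-C2, and C4-C1 rises to a double bond.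

We found the saddle point and the minima on both sides by optimisation at B3LYP-D3(BJ)/def2-SVP. Every other level here is a single point on those structures. How high is this barrier at each level, and what separates the two ends of the step?

Before any number, we fix our convention: unless the sentence names something else, read every energy as electronic energy at B3LYP-D3(BJ)/def2-SVP in the gas phase and every barrier as measured from the separated molecules. For the level of the optimisation, the calculation finds a barrier of 5.1 kcal/mol above the separated molecules, in electronic energy at B3LYP-D3(BJ)/def2-SVP in the gas phase. We keep the structures and take the second level, which yields a barrier of 23.2 kcal/mol above the separated molecules, in electronic energy at B3LYP/6-31G(d)//B3LYP-D3(BJ)/def2-SVP in the gas phase. The third level comes out with a barrier of 13.2 kcal/mol above the separated molecules, in electronic energy at ωB97X-D/6-311+G(d,p)//B3LYP-D3(BJ)/def2-SVP in the gas phase.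

Now we turn to the product side of the board and take the levels in the same order. We start with a reaction energy of -32.8 kcal/mol between the separate, relaxed molecules of the two sides, in electronic energy at B3LYP-D3(BJ)/def2-SVP in the gas phase. Next on the board goes a reaction energy of -18.0 kcal/mol between the separate, relaxed molecules of the two sides, in electronic energy at B3LYP/6-31G(d)//B3LYP-D3(BJ)/def2-SVP in the gas phase. The last entry in this column is a reaction energy of -35.3 kcal/mol between the separate, relaxed molecules of the two sides, in electronic energy at ωB97X-D/6-311+G(d,p)//B3LYP-D3(BJ)/def2-SVP in the gas phase.

Back to the barrier, then: how far does each single point stand from the level of the optimisation? We write the second level's shift beneath its barrier: with B3LYP-D3(BJ)/def2-SVP as the reference, B3LYP/6-31G(d)//B3LYP-D3(BJ)/def2-SVP gives a barrier, counted from the separated molecules, that is 18.1 kcal/mol higher, in electronic energy in the gas phase. For the third level, with B3LYP-D3(BJ)/def2-SVP as the reference, ωB97X-D/6-311+G(d,p)//B3LYP-D3(BJ)/def2-SVP gives a barrier, counted from the separated molecules, that is 8.1 kcal/mol higher, in electronic energy in the gas phase.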